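The forecaster saw the structures, the bonds that change, the level and the medium, and it saw no number of the calculation. The reaction as drawn is `C1N[C@H:2]1[C@@H:3]1[O:6][CH2:8]1>>C1N[C:2]1=[CH2:3].[O:6]=[CH2:8]`. The reactant joins two three-membered rings through the C2-C3 bond: one ring holds nitrogen, and the other holds O6 and C8 beside C3. H2 stands on C2 at the start. As drawn, C3-H2 forms and C2-H2 breaks, while C3-C8 and C3-O6 break as well. C2-C3 rises to a double bond, and C8-O6 rises to a double bond in the departing formaldehyde.

The forecaster pictured a single concerted fragmentation in which C3 would shed its two ring bonds while the hydrogen migrated. It reasoned that this reorganisation would be heavier than in an ordinary hydrogen shift. The forecaster expected strong small-ring bonds at C2 to weigh on the barrier. It thought that the transfer between two directly bonded carbons would pass through a tight three-centred arrangement. The forecaster reasoned that the new carbonyl bond would supply the driving force, but it thought that the small product ring would offset this. The forecaster judged the barrier by comparison with other forced fragmentations of small rings that change several bonds at once. At the transition state the hydrogen should stand between C2 and C3 with C2-H2 clearly stretched. The forecaster reasoned that the oxygen would leave early to let the carbonyl form, so C3-O6 would be substantially broken. It concluded that the transition state would sit near the middle of the path.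

Energies come next. Unless something else is named, an energy here is an electronic energy at ωB97M-V/def2-TZVP on geometries from B3LYP-D3(BJ)/def2-SVP in the gas phase, and a barrier is counted from the minimum at the reactant end of the path. The step as a whole comes with a 14.3 kcal/mol reaction energy in electronic energy between the minima at the two ends of the path at ωB97M-V/def2-TZVP//B3LYP-D3(BJ)/def2-SVP in the gas phase. The climb to the top of the path comes out as an 82.8 kcal/mol barrier in electronic energy above the minimum at the reactant end of the path at ωB97M-V/def2-TZVP//B3LYP-D3(BJ)/def2-SVP in the gas phase. The blind forecast of 62.0 kcal/mol for the barrier in electronic energy above the minimum at the reactant end of the path at ωB97M-V/def2-TZVP//B3LYP-D3(BJ)/def2-SVP in the gas phase was 20.8 kcal/mol too low.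

The path crosses its saddle point with a single imaginary frequency of 1179i cm-1. Of the stretching of the four forming and breaking bonds in the imaginary mode, C2-H2 makes up 55%, and of the stretching of the four forming and breaking bonds in the imaginary mode, C3-H2 makes up 40%. For the bond that gives up the hydrogen, the path opens with C2-H2 measuring 1.10 Å at the reactant end of the path and arrives at C2-H2 measuring 1.46 Å at the transition state. The forecast of 1.40 Å for C2-H2 was 0.06 Å too short, which counts as a hit. The ring bond to oxygen opens with C3-O6 measuring 1.42 Å at the reactant end of the path and arrives at C3-O6 measuring 2.13 Å at the transition state. The forecast of 2.05 Å for C3-O6 was 0.08 Å too short, which counts as a hit.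

A common measure now serves for all the bonds: by bond order is meant the Wiberg bond order in the IAO basis, by charge the IAO charge, at B3LYP-D3(BJ)/def2-SVP. The bond order of C3-C8 at the transition state, 0.88, is larger than that of C3-O6, 0.26. C3-O6 has made 74% of its change in bond order at the transition state, and C2-H2 has made 61% of its change in bond order. C3-H2 has made 53% of its change in bond order, while C3-C8 has made 11% of its change in bond order. The four forming and breaking bonds have made 50% of their change in bond order on average. The calculation also assigns a synchronicity of 0.74 at the transition state. The path has a single stage, and along the path C2-H2 and C3-H2 change together. On the position of the saddle point along the path, the blind forecast that the transition state would be central holds: this is a central transition state.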